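What can be read off the drawing before any number is asked for? The reactant `C#C[c:8]1[o:2][cH:7][cH:3][cH:1]1` is a five-membered ring of four carbons and the oxygen O2. C8 sits next to O2 and carries an ethynyl group. C1 is joined to C8 and bears the hydrogen H1. C3 comes next, then C7, which closes the ring back to O2. The product `C#C[C:8]#[C:1][CH2:3][CH:7]=[O:2]` is an open chain: C8 and C1 share a triple bond next to the ethynyl group, C3 is a methylene carbon that now holds the former H1, and C7 with O2 is an aldehyde group. The C1-H1 bond breaks, the C3-H1 bond forms, and the C8-O2 bond breaks.

What would one make of this from the structures alone? The forecaster reasoned that moving H1 from one ring carbon to its neighbour should be costly, since it would disturb the delocalised ring and leave carbene character on C1. It reasoned that the carbon-oxygen bond should then open at small extra cost, with oxygen expected to fold into the carbonyl group while the new triple bond tightens. The forecaster concluded that the hydrogen shift would come first and the ring opening second, so that a single saddle would still leave two distinguishable stages. The forecaster pictured the hydrogen midway between its two carbons at the saddle with the ring bond to oxygen still in place, and it thought that this would make the transition state central. The forecaster judged that the ethynyl group should trim the barrier only slightly, because its help would come after the saddle.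

A sceptic needs conventions before figures. On the energies, barriers are counted from the minimum at the reactant end of the path; unless something else is named they are given in electronic energy, in the gas phase, at B3LYP-D3(BJ)/def2-SVP. On the bonds, bond orders are Wiberg bond orders in the IAO basis and charges are IAO charges.

Where along the path does the saddle point stand, and where is H1 there? In the calculation, at 25% of the stretch of the path in which the bonds change the electronic energy at B3LYP-D3(BJ)/def2-SVP in the gas phase is 92.4 kcal/mol above the minimum at the reactant end of the path, with C3-H1 at 1.18 Å (bond order 0.61), C1-H1 at 1.50 Å (0.24), C8-O2 at 1.41 Å (1.00). The transition state lies at 25% of the stretch of the path in which the bonds change. It has H1 closer to C3 than to C1, not midway between them as the forecaster pictured. As to its character: the blind forecast that the transition state would be central holds: judged by how far the bond changes have come, the transition state is central.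

How high is that point? The path itself shows a barrier in electronic energy above the minimum at the reactant end of the path at B3LYP-D3(BJ)/def2-SVP in the gas phase that comes to 92.4 kcal/mol. A single-point check on the same geometry yields a barrier in electronic energy above the minimum at the reactant end of the path at ωB97M-V/def2-TZVP//B3LYP-D3(BJ)/def2-SVP in the gas phase that comes to 90.3 kcal/mol. Set against these, the blind forecast of 66.0 kcal/mol for the barrier in electronic energy above the minimum at the reactant end of the path at B3LYP-D3(BJ)/def2-SVP in the gas phase lies 26.4 kcal/mol under the calculated value.

Which bond moves when? For the new bond to hydrogen, C3-H1 reaches half of its change at 19% of the stretch of the path in which the bonds change, and for the ring bond to oxygen, C8-O2 reaches half of its change at 65% of that stretch. The blind forecast that C3-H1 would change before C8-O2 along the path holds: along the path C3-H1 changes before C8-O2.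

Does that sequence split the path into separate parts? The forecast that the path would run in two stages does not hold: the path runs in one stage.

What remains is to look at the ring bond to oxygen near the product end of the stretch: at 98% of the stretch of the path in which the bonds change the electronic energy at B3LYP-D3(BJ)/def2-SVP in the gas phase is 64.9 kcal/mol above the minimum at the reactant end of the path, with C3-H1 at 1.11 Å (bond order 0.90), C1-H1 at 2.15 Å (0.00), C8-O2 at 2.03 Å (0.17).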